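In `FC(F)[C:1]#[N+:7][S-:9]` a difluoromethyl group sits on C1, C1 is triply bonded to N7, and N7 is joined to the terminal sulfur S9. N7 carries a formal positive charge and S9 a formal negative charge. The chain of C1, N7 and S9 thus has two ends, a carbon and a sulfur. In `CO[C:6]1=[CH:4]CCCC1=O` a six-membered ring holds a ketone and a double bond between C6 and C4. C6 bears a methoxy group and stands next to the carbonyl carbon, while C4 bears one hydrogen and stands next to a ring methylene. The reaction as drawn is `FC(F)[C:1]#[N+:7][S-:9].CO[C:6]1=[CH:4]CCCC1=O>>CO[C@@:6]12C(=O)CCC[C@@H:4]1[S:9][N:7]=[C:1]2C(F)F`. Each end of the chain meets one end of the ring double bond: C1 is joined to C6, and S9 is joined to C4. The opposite pairing, C1 with C4 and S9 with C6, is absent from the drawn product. C1-C6 forms and S9-C4 forms, so two bonds are made and no atom leaves. C1-N7 drops to a double bond, and C6-C4 drops to a single bond. The product holds a five-membered ring of C1, N7, S9, C4 and C6, fused to the six-membered ring along C6-C4. C6 now carries the methoxy oxygen, the carbonyl carbon, C4 and C1. C4 carries S9, C6, a ring methylene and its hydrogen. Both are stereocentres, each drawn with a defined configuration. C1 keeps its difluoromethyl group and stands doubly bonded to N7, and S9 sits between N7 and C4. The formal charges on N7 and S9 are gone, and the ketone and the methoxy group stand as they did. The drawings leave one quantity open: the height of the saddle point on the way from the two partners to this product.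

Each number in a solvent rests on single points at the gas-phase geometries, in electronic energy at B3LYP-D3(BJ)/def2-SVP, and is set against the gas phase; the barrier is counted from the complex of the two partners; up to 0.5 kcal/mol counts as about the same. The calculation gives a barrier of 14.4 kcal/mol in the gas phase. Acetonitrile lowers the barrier by 0.2 kcal/mol in the conductor-like model and raises it by 0.1 kcal/mol in SMD: both count as about the same as in the gas phase. Toluene lowers the barrier by 0.1 kcal/mol in the conductor-like model and raises it by 0.8 kcal/mol in SMD: the first counts as about the same as in the gas phase. In the conductor-like model the barrier comes out about the same in acetonitrile and in toluene: 0.1 kcal/mol apart. The charges are IAO charges. The labelled atoms are C1, the carbon bearing the difluoromethyl group, N7 and S9 of the same chain, and C6 and C4, the methoxy-bearing and hydrogen-bearing ring carbons; C1-C6 and S9-C4 form, C1-N7 drops to a double bond and C6-C4 drops to a single bond. Signs aside, the labelled atoms bear about as much charge at the transition state as at the reactant end of the path: within 0.10 e. Of every 100 of the 8,461 steps computed alike whose labelled atoms bear about as much charge, signs aside, at the transition state, within 0.10 e, acetonitrile in the conductor-like model lowers the barrier in 54, leaves it about the same in 33 and raises it in 13: this step is one of the 33 with about the same barrier; in SMD acetonitrile leaves this step's barrier about the same.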